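Let us start at the board with the groups on the atoms that will react. One molecule is `CC(=O)[N-:4]/[N+:7](C)=[N:2]/C(F)F`, a chain of three nitrogens. N4 carries an acetyl group and the formal negative charge. N7, in the middle, carries a methyl group and the formal positive charge. N2, at the other end, carries a difluoromethyl group and is joined to N7 by a double bond. The other molecule is `N#CC[C:5]#[CH:8]`, a terminal alkyne. C8 carries only a hydrogen, and C5 carries the cyanomethyl group.

Each end of the nitrogen chain has to find a carbon, and there are two ways to pair them. Path 1 is drawn as `CC(=O)[N-:4]/[N+:7](C)=[N:2]/C(F)F.N#CC[C:5]#[CH:8]>>CC(=O)[N:4]1[N:7](C)[N:2](C(F)F)[CH:8]=[C:5]1CC#N`: N2-C8 forms and N4-C5 forms. Path 2 is drawn as `CC(=O)[N-:4]/[N+:7](C)=[N:2]/C(F)F.N#CC[C:5]#[CH:8]>>CC(=O)[N:4]1[N:7](C)[N:2](C(F)F)[C:5](CC#N)=[CH:8]1`: N2-C5 forms and N4-C8 forms. Each product holds a five-membered ring of three nitrogens and two carbons, and in each the double bond N2-N7 drops to a single bond and the triple bond C5-C8 drops to a double bond. What differs is where the groups end up. In `CC(=O)[N:4]1[C:5](CC#N)=[CH:8][N:2](C(F)F)[N:7]1C`, the product of path 1, C5 with its cyanomethyl group sits next to N4 with its acetyl group, and C8 sits next to N2. In `CC(=O)[N:4]1[CH:8]=[C:5](CC#N)[N:2](C(F)F)[N:7]1C`, the product of path 2, C5 sits next to N2, and C8 sits next to N4.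

With only the structures on the board, what would one guess about the pairing? One would expect N4 to act as the nucleophilic end of the chain, even with the acetyl group draining some of its charge. The forecaster reasoned that the electron-poor difluoromethyl carbon would make N2 the more electrophilic end. On the alkyne it expected the cyanomethyl group to draw density from C5, and it thought that C8 would be the better acceptor of a nucleophile. The best match should then be N4 to C8 and N2 to C5. The forecaster expected that path 2 would have the lower barrier. It guessed a size for the gap between the two barriers.

What follows is electronic energy at ωB97M-V/def2-TZVP on geometries from B3LYP-D3(BJ)/def2-SVP in the gas phase, with each barrier counted from the separated molecules, wherever nothing else is named. As to the ordering of the barriers, the blind forecast that path 2 would have the lower barrier does not hold: the barrier in electronic energy above the separated molecules at ωB97M-V/def2-TZVP//B3LYP-D3(BJ)/def2-SVP in the gas phase on path 1, 10.5 kcal/mol, is lower than that on path 2, 14.7 kcal/mol. The blind forecast of 2.0 kcal/mol for the gap by which path 2 would lie below the other, both barriers taken in electronic energy above the separated molecules at ωB97M-V/def2-TZVP//B3LYP-D3(BJ)/def2-SVP in the gas phase, came out 6.2 kcal/mol too large.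

With the energies on the board, we can walk each path to its saddle point. We will want to speak of the progress of the bonds there. By bond order is meant the Wiberg bond order in the IAO basis, at B3LYP-D3(BJ)/def2-SVP.

We take path 1, the pairing of N2 with C8 and N4 with C5. N2-C8 at the transition state of path 1, 2.15 Å, and N4-C5, 2.18 Å, are about the same. As for the progress of these two bonds, N2-C8 and N4-C5 are about equally far along at the transition state of path 1.

We move across the board to path 2, the pairing of N2 with C5 and N4 with C8. N4-C8 at the transition state of path 2, 2.14 Å, is shorter than N2-C5, 2.18 Å. Asking the same question of progress here, we find that N2-C5 and N4-C8 are about equally far along at the transition state of path 2.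

Where do the saddle points stand along their paths? The transition state is early in both paths.

Now we set the two paths against each other. Path 1 is favoured over path 2, of the paths computed, and the barrier in electronic energy above the separated molecules at ωB97M-V/def2-TZVP//B3LYP-D3(BJ)/def2-SVP in the gas phase of path 2 lies 4.2 kcal/mol above that of path 1.

What separates the two saddle points? Looking at the forming bonds once again, the two paths are about the same in the mean share of their change in bond order that the two forming bonds have made and the synchronicity, all at the transition state. The products give us another place to look. The reaction energy in electronic energy between the separate, relaxed molecules of the two sides at ωB97M-V/def2-TZVP//B3LYP-D3(BJ)/def2-SVP in the gas phase on path 1, -69.5 kcal/mol, and that on path 2, -68.6 kcal/mol, are about the same. We close by reading the two barriers with the method behind the geometries: the barrier in electronic energy above the separated molecules at B3LYP-D3(BJ)/def2-SVP in the gas phase on path 1, 4.0 kcal/mol, is lower than that on path 2, 8.2 kcal/mol.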